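A carbonyl group and a diazo group sit side by side at the reacting end of the molecule on the left of `O=[C:2]([CH:1]=[N+:4]=[N-:6])[CH2:3]Cc1ccoc1>>[N:6]#[N:4].O=[C:2]=[CH:1][CH2:3]Cc1ccoc1`.

As drawn, from left to right, this step is a Wolff rearrangement.

What is each atom in the reactant? C2 is the carbonyl carbon, bonded to the oxygen, to C1 and to C3. C1 bears one hydrogen and the diazo group, with N4 bonded to C1 and N6 at the end of the chain; N4 carries the positive formal charge and N6 the negative one. C3 is a methylene group. A second methylene group links it to a furan ring, at a ring carbon that has no bond to the ring oxygen.

Which bonds change? C1-N4 breaks, and N4 and N6 leave as dinitrogen, with N4-N6 drawn as a triple bond. C3-C1 forms and C3-C2 breaks: C3 passes from C2 to C1. C2-C1 rises to a double bond.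

What is the other product? It is the ketene `O=[C:2]=[CH:1][CH2:3]Cc1ccoc1`. C2 has two neighbours, the oxygen and C1, each held by a double bond, and C1 carries C3 and its one hydrogen.

The zero of every barrier is the reactant at its lowest located minimum; barriers are told in electronic energy, at B3LYP-D3(BJ)/def2-SVP; nothing was optimised in a solvent model: the gas-phase geometries are kept, and the energy in such a model is computed on them as they are.

This step's barrier is 43.0 kcal/mol in a conductor-like polarizable continuum model of acetonitrile and 43.8 kcal/mol in the SMD (solvation model based on density) continuum model of acetonitrile: a change of +0.8 kcal/mol.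

Across the 110 steps counted in this class, a median shift of +0.6 kcal/mol is found, and a span of +0.3 kcal/mol to +0.8 kcal/mol for eight of ten; this step is one of the counted; it lies at the upper edge of that span.

Turning to a further step of this class, the class's rule gives that step's barrier in the SMD model of acetonitrile as the one in the conductor-like model of acetonitrile plus 0.6 kcal/mol; the margin on that is 0.3 kcal/mol, the farthest that the span runs from its median; no error of a continuum model is in that margin, only the spread of the shift.

Taking this step as the case, 43.0 kcal/mol plus 0.6 kcal/mol is 43.6 kcal/mol; in the SMD model of acetonitrile the calculation finds 43.8 kcal/mol, so that 0.2 kcal/mol lies between the two, inside the margin; without the 0.6 kcal/mol of the rule the gap is 0.8 kcal/mol. On the same geometries the more reliable ωB97M-V/def2-TZVP puts this step's gas-phase barrier 10.4 kcal/mol lower than B3LYP-D3(BJ)/def2-SVP does.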